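Trifluoromethyl member: `CC[C:4]#[N+:6][O-:5].O=C/[CH:3]=[CH:1]/C(F)(F)F>>CC[C:4]1=[N:6][O:5][C@H:1](C(F)(F)F)[C@H:3]1C=O`

Chloro member: `CC[C:4]#[N+:6][O-:5].O=C/[CH:3]=[CH:1]/Cl>>CC[C:4]1=[N:6][O:5][C@H:1](Cl)[C@H:3]1C=O`

As drawn, from left to right, either reaction is a 1,3-dipolar cycloaddition of a nitrile oxide to an alkene.

The single change between the two drawings is the group on C1: a trifluoromethyl group in the trifluoromethyl member, a chlorine atom in the chloro member. That group sits directly on a reacting atom, one that picks up a new bond. The rest is common to both. The nitrile oxide has an ethyl group on C4, a carbon-nitrogen triple bond C4-N6, a positive formal charge on N6 and a negative formal charge on O5. The alkene partner is an aldehyde whose two alkene carbons are C3 and C1: the aldehyde group stands on C3, the changed group on C1, trans across the C3-C1 double bond. Two bonds form, C4-C3 and O5-C1. C3-C1 drops to a single bond, C4-N6 goes from triple to double as drawn, and the product carries no formal charges. Each product is a ring of five atoms, running C4, N6, O5, C1, C3. The ethyl group stays on C4, the aldehyde group on C3 and the changed group on C1, and C1 and C3 are drawn as stereocentres.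

Gaps of 1.0 kcal/mol or less are left uncalled; all barriers here are electronic energies in the gas phase; a barrier means, for both members, the height above the separated molecules; one set of geometries, from B3LYP-D3(BJ)/def2-SVP, serves both levels.

The trifluoromethyl member comes to a barrier of 2.8 kcal/mol at B3LYP-D3(BJ)/def2-SVP, the chloro member to one of 6.4 kcal/mol, a gap of 3.6 kcal/mol with the trifluoromethyl member as the lower.

At ωB97M-V/def2-TZVP one finds a barrier of 7.0 kcal/mol for the trifluoromethyl member and of 10.3 kcal/mol for the chloro member: the two lie 3.3 kcal/mol apart, and the trifluoromethyl member has the lower barrier.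

Going from B3LYP-D3(BJ)/def2-SVP to ωB97M-V/def2-TZVP, the barrier of the trifluoromethyl member moves by +4.2 kcal/mol, that of the chloro member by +3.9 kcal/mol; taken as the chloro member's barrier less the trifluoromethyl member's, the gap is +3.6 kcal/mol at B3LYP-D3(BJ)/def2-SVP and +3.3 kcal/mol at ωB97M-V/def2-TZVP, a move of 0.3 kcal/mol.

Among 781 counted pairs that 884 reactions of the class form, the median size of a barrier's move is 4.8 kcal/mol, that of a gap's move 0.3 kcal/mol; 0.6 kcal/mol or less is the move of eight gaps in ten; counted over the 445 pairs whose gap is called at B3LYP-D3(BJ)/def2-SVP: the same order at ωB97M-V/def2-TZVP in 409, the other order in none, too close to call in 36; this pair is among those counted.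

For a further pair of this class, take the gap at B3LYP-D3(BJ)/def2-SVP as the estimate of the gap at ωB97M-V/def2-TZVP, usually to within 0.6 kcal/mol; a single barrier is another matter: its median move, 4.8 kcal/mol, is at least twice the gap's, 0.3 kcal/mol; what is counted is what the change of level does to a pair's gap, not the error of either level.

The gap of this pair moves by 0.3 kcal/mol, which lies within the 0.6 kcal/mol that covers eight cases of ten; and the order stands: the lower barrier is the trifluoromethyl member's at B3LYP-D3(BJ)/def2-SVP and at ωB97M-V/def2-TZVP.

How often such an estimate holds was counted on some computed cases of the class; for further cases it may hold less often.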